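`C[C@@H:9](C[CH:5]=[O:6])[C:7]#[N:8]`

A: Start with the ring of reacting atoms at the saddle point. It has six members: H9, C9, C7, N8, C5 and O6. The reactant is `C[C@H](C#N)CC=O`, with labels `C[C@@H:9](C[CH:5]=[O:6])[C:7]#[N:8]`.

B: Read it out for me. Where does each atom sit in the reactant?

A: C9 carries a methyl group, the hydrogen H9 and the cyano group, whose atoms are C7 and N8. A methylene group links C9 to the aldehyde carbon C5, and O6 is the aldehyde oxygen.

B: And the product?

A: It is `C[C:9]1=[C:7]=[N:8][C@@H:5]([OH:6])C1`. The nitrile nitrogen attacks the aldehyde carbon, and C5-N8 forms. The hydrogen changes partners in the same step: C9-H9 breaks and O6-H9 forms.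

B: Then the orders around the ring have to shift as well.

A: Yes, as drawn. C5-O6 drops to a single bond and O6 ends as a hydroxyl oxygen. C9-C7 rises to a double bond. C7-N8 goes from triple to double. C7 then holds two double bonds in the product.

B: The drawn product has a ring of five atoms, with that cumulated carbon in it. How high is the barrier to such a species? And how does the number depend on the level named beside it?

A: The convention comes before any energy: what follows is electronic energy at B3LYP-D3(BJ)/def2-SVP in the gas phase wherever nothing else is named, with each barrier counted from the minimum at the reactant end of the path. The saddle point and both minima were optimised at B3LYP-D3(BJ)/def2-SVP, and every other level is a single point on those structures.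

B: Then give me the geometry's own level.

A: The calculation finds an 85.3 kcal/mol barrier in electronic energy above the minimum at the reactant end of the path at B3LYP-D3(BJ)/def2-SVP in the gas phase. Across the step it finds a 78.4 kcal/mol reaction energy in electronic energy between the minima at the two ends of the path at B3LYP-D3(BJ)/def2-SVP in the gas phase.

B: What does the first of the single points say?

A: For the climb, it yields an 86.0 kcal/mol barrier in electronic energy above the minimum at the reactant end of the path at B3LYP/def2-SVP//B3LYP-D3(BJ)/def2-SVP in the gas phase. As for the shift, set against B3LYP-D3(BJ)/def2-SVP, B3LYP/def2-SVP//B3LYP-D3(BJ)/def2-SVP moves the barrier, counted from the minimum at the reactant end of the path, by 0.7 kcal/mol, which counts as about the same, both in electronic energy in the gas phase. The two ends of the path are separated by a 78.9 kcal/mol reaction energy in electronic energy between the minima at the two ends of the path at B3LYP/def2-SVP//B3LYP-D3(BJ)/def2-SVP in the gas phase.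

B: And the remaining single point?

A: The computed result there is an 87.1 kcal/mol barrier in electronic energy above the minimum at the reactant end of the path at ωB97M-V/def2-TZVP//B3LYP-D3(BJ)/def2-SVP in the gas phase. The step itself comes with an 80.0 kcal/mol reaction energy in electronic energy between the minima at the two ends of the path at ωB97M-V/def2-TZVP//B3LYP-D3(BJ)/def2-SVP in the gas phase.

B: And its shift?

A: Set against B3LYP-D3(BJ)/def2-SVP, ωB97M-V/def2-TZVP//B3LYP-D3(BJ)/def2-SVP raises the barrier, counted from the minimum at the reactant end of the path, by 1.7 kcal/mol, both in electronic energy in the gas phase.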